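The forecaster saw the drawn structures, the list of bonds that change, and the name of the method; it saw no energy, no distance and no optimised geometry. The reactant `C=[CH:8]/[N:1]=[C:9](/N)[OH:4]` carries a hydroxyl group on C9 and a vinyl group on N1. In the step `C=[CH:8]/[N:1]=[C:9](/N)[OH:4]>>C=[C:8]=[N:1][C:9](N)=[O:4].[H][H]` the hydroxyl hydrogen H4 and the vinylic hydrogen H8 leave as dihydrogen. H4-H8 forms, C8-H8 breaks and O4-H4 breaks. In the drawn structures C8-N1 rises to a double bond, C9-N1 drops to a single bond and C9-O4 rises to a double bond. The amino group on C9 and the terminal methylene group attached to C8 keep their atoms throughout. The reacting atoms H8, C8, N1, C9, O4 and H4 form a ring of six atoms at the transition state.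

The forecaster reasoned that a dehydrogenation of this kind should be costly, since two strong bonds to hydrogen would have to be given up. It reasoned that the two hydrogen atoms start apart from each other and would have to be brought close before the stiff new bond could pay anything back. The forecaster judged the driving force to be weak, because the gain of a carbonyl group was thought to be offset by the cost of making a cumulated system from the vinyl group. From this the forecaster concluded that the saddle point should lie toward the product side. The bond between the two hydrogens was expected to be largely made there, and the carbon-hydrogen bond was expected to be clearly stretched beyond its resting length.

The geometry comes first. The vinylic bond starts with C8-H8 at 1.11 Å at the reactant end of the path, and the optimised saddle point has C8-H8 at 1.65 Å at the transition state. The forecast of 1.50 Å for C8-H8 was 0.15 Å too short, which counts as a hit. The hydroxyl bond is treated alike by the calculation, with O4-H4 at 0.97 Å at the reactant end of the path and O4-H4 at 1.49 Å at the transition state. Between the two hydrogens the saddle point shows H4-H8 at 0.88 Å, to be set beside H4-H8 at 0.76 Å at the product end of the path. For this new bond, the blind forecast of 0.90 Å for H4-H8 at the transition state was 0.02 Å too long, which counts as a hit.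

Distances say where the atoms are; how much bonding remains is a separate question. Here by bond order is meant the Wiberg bond order in the IAO basis, by charge the IAO charge, at B3LYP-D3(BJ)/def2-SVP. For the two bonds that are given up, the bond order of C8-H8 at the transition state, 0.25, and that of O4-H4, 0.24, are about the same, and along the path C8-H8 and O4-H4 change together. The new bond has a bond order of 0.61 for H4-H8 at the transition state. In the chain between C8 and O4 the calculation finds a bond order of 1.68 for C8-N1, a bond order of 1.17 for C9-N1 and a bond order of 1.47 for C9-O4. As a measure over the ring, the three forming and breaking bonds have made 69% of their change in bond order on average. On the place of the saddle point along the path, the blind forecast that the transition state would be late holds: the saddle point is late.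

The energy remains. For what comes next, the level is ωB97M-V/def2-TZVP//B3LYP-D3(BJ)/def2-SVP in the gas phase and the energies are given in electronic energy, unless something else is named; a barrier is counted from the minimum at the reactant end of the path. The products lie at a reaction energy of 26.2 kcal/mol in electronic energy between the minima at the two ends of the path at ωB97M-V/def2-TZVP//B3LYP-D3(BJ)/def2-SVP in the gas phase. The climb to the saddle point comes out as a barrier of 54.7 kcal/mol in electronic energy above the minimum at the reactant end of the path at ωB97M-V/def2-TZVP//B3LYP-D3(BJ)/def2-SVP in the gas phase. The blind forecast of 65.0 kcal/mol for the barrier in electronic energy above the minimum at the reactant end of the path at ωB97M-V/def2-TZVP//B3LYP-D3(BJ)/def2-SVP in the gas phase was 10.3 kcal/mol too high.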